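`c1cc([C:7]#[N+:8][S-:5])ccc1C1CC1.Br[C:6]#[CH:2]>>Br[c:6]1[c:7](-c2ccc(C3CC3)cc2)[n:8][s:5][cH:2]1`

`O=Cc1ccc([C:7]#[N+:8][S-:5])cc1.Br[C:6]#[CH:2]>>O=Cc1ccc(-[c:7]2[n:8][s:5][cH:2][c:6]2Br)cc1`

Taken from left to right as drawn, each of the two reactions is a 1,3-dipolar cycloaddition of a nitrile sulfide to an alkyne.

Both reactions share the alkyne, with bromine on C6 and hydrogen on C2, and both share the nitrile sulfide unit of C7, N8 and S5, which carries a positive formal charge on N8 and a negative one on S5 and is bound through C7 to a benzene ring. These two separate molecules make up the left-hand side of each reaction. The right-hand side of each is a single molecule without formal charges, built on a five-membered isothiazole ring of S5, N8, C7, C6 and C2. Two bonds form, C7-C6 and S5-C2, and they close this ring. C7-N8 and C6-C2, drawn as triple bonds on the left-hand side, stand as ring bonds on the right-hand side, and no bond is drawn as broken. The one group that is changed is the substituent on the benzene ring: a cyclopropyl group in the cyclopropyl member, a formyl group in the formyl member. On the left-hand side it stands on the ring carbon para to the carbon that bears C7, and on the right-hand side it keeps that para position. It stands on none of the atoms whose bonds change and next to none of them: the benzene ring lies between it and C7.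

The structures of reactants and products were optimised once, at B3LYP-D3(BJ)/def2-SVP, and both levels use them; what is compared throughout is the electronic reaction energy in the gas phase; two reaction energies within 1.0 kcal/mol of each other are too close to call; otherwise the more negative one is named as the lower; one definition serves both members: right-hand side less left-hand side, taken between the separate, relaxed molecules of the two sides. The reaction energies at M06-2X/def2-TZVP are -82.0 kcal/mol (the cyclopropyl member) and -84.0 kcal/mol (the formyl member): the formyl member is lower in reaction energy by 2.0 kcal/mol. For the reaction energy at ωB97M-V/def2-TZVP the calculation returns -89.2 kcal/mol for the cyclopropyl member and -91.4 kcal/mol for the formyl member; the two differ by 2.2 kcal/mol, with the formyl member the lower. The difference, the formyl member's reaction energy less the cyclopropyl member's, is what a formal exchange would cost or give: the formyl member's reaction forwards together with the cyclopropyl member's backwards. The shifts from M06-2X/def2-TZVP to ωB97M-V/def2-TZVP are -7.2 kcal/mol (the cyclopropyl member) and -7.4 kcal/mol (the formyl member): the difference goes from -2.0 kcal/mol to -2.2 kcal/mol, a change of 0.2 kcal/mol. From 325 reactions of this class 434 pairs were formed and counted: 0.2 kcal/mol is the median size of a difference's change, 7.1 kcal/mol that of a reaction energy's shift; in eight pairs out of ten the change is 0.6 kcal/mol or less; a lower member is named at M06-2X/def2-TZVP in 235 pairs; at ωB97M-V/def2-TZVP that member stays lower in 222, gives way in none, and the call is too close in 13; this pair was itself counted for the class. For one more pair from the class, no correction is applied: the difference at M06-2X/def2-TZVP is taken over at ωB97M-V/def2-TZVP, and eight times out of ten that misses by 0.6 kcal/mol or less; of the 235 ranked pairs the ranking survives in 222; single reaction energies are shifted at least twice as much, 7.1 kcal/mol against 0.2 kcal/mol in the median; what is measured is the change of level, not the error of either level. Held against that rule, this pair's difference changes by 0.2 kcal/mol, within the rule's 0.6 kcal/mol; the ranking is the same both times: the formyl member lies lower at M06-2X/def2-TZVP and at ωB97M-V/def2-TZVP.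

How often such an estimate holds was counted on some computed cases of the class; for further cases it may hold less often.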